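Let us start with the bonds on the board. In `C=CC[N+:2](=[CH2:9])[O-:4]` the two ends that can attach are C9 and O4, with N2 between them. In `C1CC1[CH:5]=[CH2:8]` the double bond runs from C5, which carries the cyclopropyl ring, to the methylene end C8. Two new bonds have to form, one from C9 and one from O4, and the ring that closes holds five atoms. C9-N2 drops to a single bond. C5-C8 drops to a single bond as well.

Now we come to the fork. O4 can take C5, and then C9 takes C8: C9-C8 and O4-C5 form. Or O4 can take C8, and then C9 takes C5: C9-C5 and O4-C8 form. Each of these two pairings comes in two shapes, exo and endo, with the same bonds changing, and each of the four transition states has a ring of five reacting atoms. That gives us four paths, named after shape and pairing. The exo and endo substituted carbon at oxygen paths end in `C=CC[N:2]1[CH2:9][CH2:8][C@H:5](C2CC2)[O:4]1` and `C=CC[N:2]1[CH2:9][CH2:8][C@@H:5](C2CC2)[O:4]1`. The exo and endo substituted carbon at carbon paths end in `C=CC[N:2]1[CH2:9][C@@H:5](C2CC2)[CH2:8][O:4]1` and `C=CC[N:2]1[CH2:9][C@H:5](C2CC2)[CH2:8][O:4]1`. Within each pairing the products drawn are mirror images, but the hand shown is arbitrary: each path gives both enantiomers. Does O4 go to C5 or to C8? Within a pairing, what do exo and endo do to the barrier? And what goes along with the barrier across all four?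

Before we draw the saddle points, a word on our bookkeeping: the bond orders are of Wiberg's kind, in the IAO basis and the charges are IAO charges, at B3LYP-D3(BJ)/def2-SVP.

We begin with O4 meeting C5. The optimised structure shows C9-C8 at 2.14 Å and O4-C5 at 2.22 Å at the transition state of the exo substituted carbon at oxygen path, and the transition state of the exo substituted carbon at oxygen path is early. Its endo partner has C9-C8 at 2.15 Å and O4-C5 at 2.20 Å at the transition state of the endo substituted carbon at oxygen path, and the transition state of the endo substituted carbon at oxygen path is early.

Now we swap the pairing. The computed structure has C9-C5 at 2.16 Å and O4-C8 at 2.12 Å at the transition state of the exo substituted carbon at carbon path, and the transition state of the exo substituted carbon at carbon path is early. Looking at the two new bonds in that structure, at the transition state of the exo substituted carbon at carbon path, C9-C5 and O4-C8 are about equally far along. Its endo partner comes with C9-C5 at 2.14 Å and O4-C8 at 2.12 Å at the transition state of the endo substituted carbon at carbon path, and the transition state of the endo substituted carbon at carbon path is central. Here too, C9-C5 and O4-C8 are about equally far along at the transition state of the endo substituted carbon at carbon path.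

Next we need the energies. The level is ωB97M-V/def2-TZVP//B3LYP-D3(BJ)/def2-SVP in the gas phase and the energies are given in electronic energy, unless something else is named; a barrier is counted from the separated molecules. How high is each barrier? In rising order of the barrier in electronic energy above the separated molecules at ωB97M-V/def2-TZVP//B3LYP-D3(BJ)/def2-SVP in the gas phase: the exo substituted carbon at oxygen path, 11.5 kcal/mol; the endo substituted carbon at oxygen path, 12.8 kcal/mol; the exo substituted carbon at carbon path, 14.1 kcal/mol, and the endo substituted carbon at carbon path, 14.3 kcal/mol, about the same.

Within the pairing at oxygen, the barrier in electronic energy above the separated molecules at ωB97M-V/def2-TZVP//B3LYP-D3(BJ)/def2-SVP in the gas phase of the exo substituted carbon at oxygen path lies 1.3 kcal/mol below that of the endo substituted carbon at oxygen path. For that pair of shapes, the exo substituted carbon at oxygen path is favoured over the endo substituted carbon at oxygen path, of the paths computed. Across the two exo structures, the barrier in electronic energy above the separated molecules at ωB97M-V/def2-TZVP//B3LYP-D3(BJ)/def2-SVP in the gas phase of the exo substituted carbon at carbon path lies 2.6 kcal/mol above that of the exo substituted carbon at oxygen path.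

What differs between the transition states of the two pairings? We look at the two carbons of the old double bond. With O4 meeting C5, the exo structure carries -0.32 e on C8 at the transition state of the exo substituted carbon at oxygen path and -0.07 e on C5. With O4 meeting C8, the exo structure carries -0.16 e on C5 at the transition state of the exo substituted carbon at carbon path and -0.23 e on C8.

Then we come to O4 itself. In rising order of the charge on O4 at the transition state: the exo substituted carbon at oxygen path, -0.47 e, and the endo substituted carbon at oxygen path, -0.46 e, about the same; the endo substituted carbon at carbon path, -0.43 e, and the exo substituted carbon at carbon path, -0.43 e, about the same. Does the charge on O4 go along with the barrier here? Among the four paths, in every pair that differs in both, the lower barrier in electronic energy above the separated molecules at ωB97M-V/def2-TZVP//B3LYP-D3(BJ)/def2-SVP in the gas phase goes with the more negative charge on O4 at the transition state; in one further pair the barrier differs though that charge does not.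

We turn to the relaxed products now. In rising order of the reaction energy in electronic energy between the separate, relaxed molecules of the two sides at ωB97M-V/def2-TZVP//B3LYP-D3(BJ)/def2-SVP in the gas phase: the exo substituted carbon at oxygen path, -36.3 kcal/mol, and the endo substituted carbon at oxygen path, -35.7 kcal/mol, about the same; the exo substituted carbon at carbon path, -33.6 kcal/mol, and the endo substituted carbon at carbon path, -33.3 kcal/mol, about the same. Within each pairing, the small gap between the mirror-image products can only come from the conformers computed. Does the reaction energy go along with the barrier here? Among the four paths, in every pair that differs in both, the lower barrier in electronic energy above the separated molecules at ωB97M-V/def2-TZVP//B3LYP-D3(BJ)/def2-SVP in the gas phase goes with the lower reaction energy between the separate, relaxed molecules of the two sides; in one further pair the barrier differs though the reaction energy does not.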